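In `C[NH:5]/[C:6](N)=[N:8]\[CH:1]=O>>C[NH:5][CH:1]=O.N[C:6]#[N:8]` the bonds at stake are N5-C1, C1-N8 and N5-C6, with C6-N8 beside them. The steps classed with this one are steps that start from one molecule, taken from a public data set and computed anew; they share one pattern of bonds with it: a carbon-nitrogen bond forms, two carbon-nitrogen bonds break and a carbon-nitrogen double bond becomes a triple bond. The class takes in which changing bonds share an atom and leaves out all else in a structure; in size the members go up to 9 non-hydrogen atoms.

What is the starting molecule? It is one open chain, a guanidine with a formyl group on one of its nitrogens. C6 carries N5, an amino group and a double bond to N8. N5 bears a methyl group and one hydrogen. N8 is bonded to C6 and C1 alone. C1 is the formyl carbon, with one hydrogen and a double bond to oxygen.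

Which nitrogen holds the formyl carbon at the end? N5-C1 forms and C1-N8 breaks, and C1 then sits on N5 in place of N8.

What becomes of C6? N5-C6 breaks, and C6-N8 becomes a triple bond.

What do the reacting atoms make at the saddle point? There N5, C1, N8 and C6 form a ring of four atoms.

What comes out? Two molecules. One is a formamide with a methyl group on its nitrogen, and its new bond joins N5 to C1. The other is cyanamide, in which C6 bears the amino group and a triple bond to N8, and N8 bears no further atom.

In this class one molecule passes through the saddle point; level, geometries and harmonic frequencies: B3LYP-D3(BJ)/def2-SVP; an ideal gas, 298.15 K, 1 atm; barriers count from the minimum at the reactant end of the path. A Gibbs free energy of activation adds to the electronic barrier the changes in zero-point energy, thermal enthalpy and, times minus the temperature, entropy. A correction of -2.0 kcal/mol leads from this step's barrier of 75.0 kcal/mol in electronic energy to 73.0 kcal/mol in free energy. The class is counted over 36 steps: their median correction is -1.9 kcal/mol, and four in five of them fall between -2.9 kcal/mol and -1.0 kcal/mol; the step told here lies inside that range. For a further step of the class: its electronic barrier less 1.9 kcal/mol, margin 1.0 kcal/mol: enough in at least four of five counted steps. 75.0 kcal/mol less 1.9 kcal/mol leaves 73.1 kcal/mol; computed: 73.0 kcal/mol; the gap, 0.1 kcal/mol, lies inside the margin.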